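`C[S@@:7](=[N:3]S(=O)(=O)C(F)F)[C:4](C)(C)[CH3:5]`

How high is the barrier of the step below, and what value does it take in each kind of energy that can be quoted for it? Sulfur S7 carries a methyl group and a tert-butyl group, and it is drawn with a double bond to N3. The tert-butyl group is attached through its quaternary carbon C4. N3 carries a difluoromethylsulfonyl group. C5 is one of the three methyl carbons on C4, and it bears H5.

The reaction as drawn is `C[S@@:7](=[N:3]S(=O)(=O)C(F)F)[C:4](C)(C)[CH3:5]>>C[S:7][NH:3]S(=O)(=O)C(F)F.C[C:4](C)=[CH2:5]`.

The step drawn here, read from left to right, is a syn elimination of a sulfilimine over five centres, the nitrogen taking the beta hydrogen, giving an alkene and a sulfenamide.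

The H5-N3 bond forms, while H5-C5 and C4-S7 break. C5-C4 rises to a double bond, and N3-S7 drops to a single bond.

The forecaster reasoned that the many beta hydrogens of the tert-butyl group should lower the barrier. It reasoned that losing the quaternary carbon from sulfur should lower it as well. The forecaster expected the sulfonyl group to slow the hydrogen transfer by reducing the basicity of the nitrogen. It expected the same group to weaken the sulfur-nitrogen bond and to ease the transition state. The forecaster concluded that the step should go more easily than the corresponding sulfoxide elimination. For the overall balance, the forecaster reasoned that a carbon-sulfur bond and a carbon-hydrogen bond would be traded for a nitrogen-hydrogen bond and a carbon-carbon pi bond. It expected that trade to be uphill in electronic energy.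

Now the energies: unless something else is named, an energy here is an electronic energy at ωB97M-V/def2-TZVP on geometries from B3LYP-D3(BJ)/def2-SVP in the gas phase and a barrier is counted from the reactant at its lowest located minimum. The calculation finds a barrier that comes to 32.9 kcal/mol in electronic energy above the reactant at its lowest located minimum at ωB97M-V/def2-TZVP//B3LYP-D3(BJ)/def2-SVP in the gas phase. The blind forecast of 27.0 kcal/mol for the barrier in electronic energy above the reactant at its lowest located minimum at ωB97M-V/def2-TZVP//B3LYP-D3(BJ)/def2-SVP in the gas phase came out 5.9 kcal/mol too low.

Zero-point energy is the vibrational energy that a molecule keeps even at absolute zero. With that term counted, the step has a barrier that comes to 29.3 kcal/mol in electronic energy with zero-point energy above the reactant at its lowest located minimum at ωB97M-V/def2-TZVP//B3LYP-D3(BJ)/def2-SVP in the gas phase. At B3LYP-D3(BJ)/def2-SVP in the gas phase, electronic energy with zero-point energy in place of electronic energy lowers the barrier, counted from the reactant at its lowest located minimum, by 3.6 kcal/mol.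

Enthalpy comes next, with a barrier that comes to 29.2 kcal/mol in enthalpy above the reactant at its lowest located minimum at ωB97M-V/def2-TZVP//B3LYP-D3(BJ)/def2-SVP in the gas phase.

Free energy brings a barrier that comes to 29.2 kcal/mol in free energy (harmonic, 1 atm) above the reactant at its lowest located minimum at ωB97M-V/def2-TZVP//B3LYP-D3(BJ)/def2-SVP in the gas phase. At B3LYP-D3(BJ)/def2-SVP in the gas phase, free energy (harmonic, 1 atm) in place of electronic energy lowers the barrier, counted from the reactant at its lowest located minimum, by 3.7 kcal/mol.

The treatment of the low modes gives a barrier that comes to 29.1 kcal/mol in free energy (low modes after Grimme, 1 atm) above the reactant at its lowest located minimum at ωB97M-V/def2-TZVP//B3LYP-D3(BJ)/def2-SVP in the gas phase.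

The standard state comes at the end of the list: harmonic modes give a barrier that comes to 29.2 kcal/mol in free energy (harmonic, 1 M) above the reactant at its lowest located minimum at ωB97M-V/def2-TZVP//B3LYP-D3(BJ)/def2-SVP in the gas phase, and the low-mode treatment gives a barrier that comes to 29.1 kcal/mol in free energy (low modes after Grimme, 1 M) above the reactant at its lowest located minimum at ωB97M-V/def2-TZVP//B3LYP-D3(BJ)/def2-SVP in the gas phase.

What remains is where the step leads. The path ends with a reaction energy of 1.4 kcal/mol in electronic energy between the minima at the two ends of the path at ωB97M-V/def2-TZVP//B3LYP-D3(BJ)/def2-SVP in the gas phase. The same path has a reaction energy of -7.7 kcal/mol in electronic energy between the minima at the two ends of the path at B3LYP-D3(BJ)/def2-SVP in the gas phase. The two sides have a reaction energy of 8.2 kcal/mol in electronic energy between the separate, relaxed molecules of the two sides at ωB97M-V/def2-TZVP//B3LYP-D3(BJ)/def2-SVP in the gas phase. The blind forecast of 6.0 kcal/mol for the reaction energy in electronic energy between the separate, relaxed molecules of the two sides at ωB97M-V/def2-TZVP//B3LYP-D3(BJ)/def2-SVP in the gas phase came out 2.2 kcal/mol too low.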